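Student: In the step `CN(C)/[C:4](C)=[N:3]/[C:9](=[O:6])[NH:2]O>>CN(C)[C:4](C)([N:3]=[C:9]=[O:6])[NH:2]O`, how far does the barrier depend on the kind of calculation behind it, and what do I allow for on a next step of the same sort?

Tutor: The bond to make is N2-C4, and the bond to break is N2-C9. The steps of one class all share one pattern of changing bonds between the same elements; in this step a carbon-nitrogen bond forms, a carbon-nitrogen bond breaks, a carbon-nitrogen single bond becomes a double bond and a carbon-nitrogen double bond becomes a single bond; the members are steps that start from one molecule, taken from a public data set and computed anew. The class takes in which changing bonds share an atom and leaves out all else in a structure; in size the members go up to 10 non-hydrogen atoms. Let us read the reactant along its chain. It is an open-chain molecule. C4 carries a methyl group and a dimethylamino group, and a double bond joins it to N3. N3 has a single bond to C9, the carbonyl carbon, whose oxygen is O6. The third substituent on C9 is N2, and N2 bears one hydrogen and a hydroxyl group. N2 is the atom that changes partner: its bond to C9 is lost, and a new bond ties it to C4, the carbon that lies across N3 from C9. C4-N3 drops to a single bond, and C9-N3 rises to a double bond. At the saddle point, N2, C4, N3 and C9 form a ring of four atoms, and O6 lies outside it. New in the product are the N2-C4 bond and an isocyanate group, in which C9 has double bonds to both N3 and O6. C4 now bears four singly bonded neighbours: the methyl carbon, the dimethylamino nitrogen, N3 and N2.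

Counted from the minimum at the reactant end of the path: electronic energies, gas phase, geometries from B3LYP-D3(BJ)/def2-SVP throughout. 38.6 kcal/mol at M06-2X/def2-TZVP, 37.2 kcal/mol at ωB97M-V/def2-TZVP: this step's barrier moves by -1.4 kcal/mol between the two. Its class, 116 steps computed alike, has a median of -1.6 kcal/mol for that change, with eight of ten from -2.4 kcal/mol to -0.6 kcal/mol: this step lies inside that span. With the median of the class added, the barrier at M06-2X/def2-TZVP met the one at ωB97M-V/def2-TZVP within 1.0 kcal/mol in eight of ten or more of the counted steps; the same sum and allowance serve for a next step computed alike. This step's own two misses: 1.4 kcal/mol with nothing added, 0.2 kcal/mol with the median added (37.0 kcal/mol against 37.2 kcal/mol); the second is within the allowance. This step belongs to the 116 steps counted.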